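Hydroxymethyl member: `F[C:4]([CH:7]=[CH2:6])=[CH2:3].COC(=O)[C:8](CO)=[CH2:5]>>COC(=O)[C@@:8]1(CO)[CH2:6][CH:7]=[C:4](F)[CH2:3][CH2:5]1`

Fluoro member: `F[C:4]([CH:7]=[CH2:6])=[CH2:3].COC(=O)[C:8](F)=[CH2:5]>>COC(=O)[C@:8]1(F)[CH2:6][CH:7]=[C:4](F)[CH2:3][CH2:5]1`

One class holds both reactions shown: taken from left to right as drawn, either one is a Diels-Alder reaction.

Same in both reactions: two molecules stand on the left-hand side, and one of them is the diene, a chain of four carbons C3, C4, C7, C6 with double bonds C4-C3 and C6-C7 and a fluorine atom on C4. The other molecule has the double bond C8-C5, with a methyl ester group on C8 and a methylene end at C5. The right-hand side is one molecule with a six-membered carbon ring, running C8, C6, C7, C4, C3, C5. Two bonds form, C6-C8 and C3-C5, and they close that ring. Gone are the three double bonds of the left-hand side: C4-C3, C6-C7 and C8-C5 each drop to a single bond, while C7-C4 rises to a double bond. The one group that differs sits on C8: a hydroxymethyl group in the hydroxymethyl member, a fluorine atom in the fluoro member. C8 is itself an atom whose bonds change, so the group stands directly on one. On the left-hand side that atom is a carbon of the double bond C8-C5; on the right-hand side it is a ring carbon bonded to C6 and C5. The hydroxymethyl group is attached through its carbon, which puts its oxygen one atom away from C8.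

For both members the reaction energy is taken between the separate, relaxed molecules of the two sides, right-hand side less left-hand side; the reaction energies compared come from the single level B3LYP-D3(BJ)/def2-SVP, for the gas phase; neither kind of energy has structures of its own: structures and harmonic frequencies are those of B3LYP-D3(BJ)/def2-SVP; lower means more negative or less positive, and a lower member is named only where the two differ by more than 1.0 kcal/mol; free energy is meant at 298.15 K, with each molecule as an ideal gas at 1 atm; two molecules end as one in both reactions: translation and rotation are given up for vibration, a loss of entropy that the free energy counts and the electronic energy does not.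

Taken in electronic energy, the reaction energy is -47.3 kcal/mol in the hydroxymethyl member's case and -47.8 kcal/mol in the fluoro member's: too close to call, the difference being 0.5 kcal/mol.

In free energy, -27.8 kcal/mol is computed as the reaction energy of the hydroxymethyl member, -28.9 kcal/mol as that of the fluoro member: the fluoro member is lower in reaction energy by 1.1 kcal/mol.

On paper, the fluoro member's reaction forwards and the hydroxymethyl member's backwards add up to an exchange, whose energy is the fluoro member's reaction energy less the hydroxymethyl member's.

From electronic energy to free energy, +19.5 kcal/mol is the shift of the hydroxymethyl member's reaction energy and +18.9 kcal/mol that of the fluoro member's: the difference goes from -0.5 kcal/mol to -1.1 kcal/mol, a change of 0.6 kcal/mol.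

For this class the count runs over 3,577 pairs, which draw on 3,821 reactions: this change of the kind of energy shifts a reaction energy by 18.9 kcal/mol and the difference within a pair by 0.4 kcal/mol, median sizes; in eight pairs out of ten the difference changes by at most 0.8 kcal/mol; of 2,301 pairs with a lower member in electronic energy, that member is still the lower in free energy in 2,071, the other one in none, and the call is too close in 230; this pair is one of the pairs counted for the class.

For one more pair from the class, the difference in free energy can be put equal to the one in electronic energy, a rule that is off by 0.8 kcal/mol or less eight times out of ten; the lower member stays the lower in 2,071 of 2,301 pairs that can be ranked; single reaction energies are shifted at least twice as much, 18.9 kcal/mol against 0.4 kcal/mol in the median; whether the harmonic treatment is right in itself, these counts do not say.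

The rule, applied to this pair, misses by 0.6 kcal/mol, within the 0.8 kcal/mol allowed; the call is too close in electronic energy; in free energy the lower reaction energy belongs to the fluoro member.

How often such an estimate holds was counted on some computed cases of the class; for further cases it may hold less often.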